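`c1ccc([C:2]#[N+:8][N-:3][C:1](c2cccnc2)=[CH2:5])cc1>>c1ccc([C:2]2=[N:8][N:3]=[C:1](c3cccnc3)[CH2:5]2)cc1`

`COC(OC)[C:1](=[CH2:5])[N-:3][N+:8]#[C:2]c1ccccc1>>COC(OC)[C:1]1=[N:3][N:8]=[C:2](c2ccccc2)[CH2:5]1`

As drawn, from left to right, either reaction is a 1,5-electrocyclisation of an N-vinyl nitrile imine.

What stays the same in both is the reacting chain. A phenyl ring sits on C2, C2 is triple-bonded to the positively charged N8, N8 is joined to the negatively charged N3, and N3 is joined to C1, which carries a terminal methylene, C5, through a double bond. That makes an open chain of five atoms, C2, N8, N3, C1, C5, with a carbon at each end. Ring closure joins those two ends: C2-C5 forms. No bond on the drawing breaks. The rest is a reshuffle of multiple bonds: the triple C2-N8 bond becomes a double bond, C1-C5 drops to a single bond, and N3-C1 rises to a double bond. The formal charges on N3 and N8 are gone in the products. Each product is a neutral five-membered ring holding the adjacent nitrogens N3 and N8, two carbon-nitrogen double bonds, and C5 as a ring methylene between C1 and C2.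

The one change is the group on C1. In the 3-pyridyl member it is a pyridine ring, bonded through a ring carbon with one carbon between it and the ring nitrogen. In the dimethoxymethyl member it is a single carbon bearing one hydrogen and two methoxy groups. Either way the group sits directly on C1, an atom whose bonds to N3 and C5 change, and one atom along from C5, the carbon that takes the new bond. The group ends up on the ring carbon C1 of the product.

The barriers are given at B3LYP-D3(BJ)/def2-SVP, in the gas phase, all of them; at 1.0 kcal/mol or less a gap counts as too close to call; no structure is optimised anew for the other kind of energy: geometries and harmonic frequencies are those of B3LYP-D3(BJ)/def2-SVP; a barrier means, for both members, the height above the reactant at its lowest located minimum; a zero-point-corrected energy holds the electronic energy and the zero-point energy of the harmonic vibrations.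

In electronic energy the calculation gives 16.0 kcal/mol for the 3-pyridyl member and 17.5 kcal/mol for the dimethoxymethyl member: the two lie 1.5 kcal/mol apart, and the 3-pyridyl member has the lower barrier.

In the zero-point-corrected energy, the 3-pyridyl member has a barrier of 15.4 kcal/mol and the dimethoxymethyl member one of 16.8 kcal/mol, a gap of 1.4 kcal/mol with the 3-pyridyl member as the lower.

With the change of the kind of energy the 3-pyridyl member's barrier moves by -0.6 kcal/mol and the dimethoxymethyl member's by -0.7 kcal/mol; the gap between the two, counted as the dimethoxymethyl member's barrier less the 3-pyridyl member's, changes from +1.5 kcal/mol to +1.4 kcal/mol, by 0.1 kcal/mol.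

Taking the counted pairs of the class together, 86 pairs of 59 reactions, barriers move by 0.6 kcal/mol in the median, gaps by 0.1 kcal/mol, each taken without its sign; in eight of ten pairs the gap moves by 0.1 kcal/mol at most; of the 41 pairs whose gap is called in electronic energy, the order in the zero-point-corrected energy is the same in 36, the reverse in none and too close to call in 5; this pair is among those counted.

Should a further pair of this class come up, carry the gap over from electronic energy to the zero-point-corrected energy unchanged and allow 0.1 kcal/mol, which covers eight cases of ten; the barriers themselves move at least twice as far: 0.6 kcal/mol in the median against 0.1 kcal/mol; the 0.1 kcal/mol comes from the spread of the gaps' moves and says nothing of the error of the harmonic treatment.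

For this pair the gap's move is 0.1 kcal/mol: within the 0.1 kcal/mol that covers eight cases of ten; the 3-pyridyl member has the lower barrier in electronic energy and in the zero-point-corrected energy alike: the order holds.

How often such an estimate holds was counted on some computed cases of the class; for further cases it may hold less often.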